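I look at the drawn reaction before anything else: `[CH2:9]=[O+:1][O-:3].CC(C)(C)OC(=O)[CH:4]=[CH2:8]>>CC(C)(C)OC(=O)[C@H:4]1[O:3][O:1][CH2:9][CH2:8]1`. Here the carbonyl oxide `[CH2:9]=[O+:1][O-:3]` meets `[CH2:8]=[CH:4]C(=O)OC(C)(C)C`. The dipole has a bare methylene end at C9, a central oxygen O1 and a terminal oxygen O3. Its partner has a bare methylene end at C8. All the variation sits on C4, the other alkene carbon. In this member C4 carries the tert-butoxycarbonyl group, and the carbonyl carbon of that ester group is bonded directly to C4.

Now the bonds. Two bonds must form in every member. C9-C8 forms. O3-C4 forms. C9-O1 drops to a single bond. C8-C4 drops to a single bond. The product `CC(C)(C)OC(=O)[C@@H]1CCOO1` holds a five-membered ring of three carbons and two linked oxygens. I commit to that skeleton for all five members. The dipole stays the same throughout.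

Next, what differs. The other four members carry a substituted phenyl ring on C4. The 4-bromophenyl member starts from `[CH2:8]=[CH:4]c1ccc(Br)cc1`, with bromine para to the ring carbon attached to C4. The 4-(methylthio)phenyl member starts from `[CH2:8]=[CH:4]c1ccc(SC)cc1`, with its sulfur in that same para place. The 3-chlorophenyl member starts from `[CH2:8]=[CH:4]c1cccc(Cl)c1`, with chlorine meta to that ring carbon. The 3-methoxyphenyl member starts from `[CH2:8]=[CH:4]c1cccc(OC)c1`, with the methoxy group meta as well. That gives me three groups. One member has an ester group directly on C4. Two have a para group on the ring. Two have a meta group on the ring.

Here I turn to the forecaster's reasoning. The forecaster reasoned that whatever stabilised a developing center at C4 would bring the barrier down. The forecaster reasoned that the ester group would stabilise a radical-like center at C4 by direct conjugation. It reasoned that the same group would pull the alkene's empty orbital down toward the dipole. The forecaster expected that the tert-butoxycarbonyl member would have the lowest barrier. The forecaster judged that the 4-(methylthio)phenyl member should come next because a soft, polarizable donor would stabilise a benzylic center well. The forecaster thought that the 4-bromophenyl member would come behind that one, with para bromine still conjugated with the benzylic position. The forecaster reasoned that the two meta groups could act on C4 only inductively. The forecaster judged that meta chlorine would withdraw more strongly than meta methoxy, and that this withdrawal would destabilise a partially positive C4. The forecaster expected that the 3-methoxyphenyl member would come next and that the 3-chlorophenyl member would have the highest barrier.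

Time for energies. What follows is electronic energy at ωB97M-V/def2-TZVP on geometries from B3LYP-D3(BJ)/def2-SVP in the gas phase wherever nothing else is named, with each barrier counted from the separated molecules. As to the five barriers, the blind forecast that the barriers would rise in the order the tert-butoxycarbonyl member, the 4-(methylthio)phenyl member, the 4-bromophenyl member, the 3-methoxyphenyl member and the 3-chlorophenyl member holds as far as the calculation tells them apart: in rising order of the barrier in electronic energy above the separated molecules at ωB97M-V/def2-TZVP//B3LYP-D3(BJ)/def2-SVP in the gas phase: the tert-butoxycarbonyl member, -7.2 kcal/mol; the 3-methoxyphenyl member, -5.4 kcal/mol, and the 4-(methylthio)phenyl member, -5.2 kcal/mol, and the 3-chlorophenyl member, -4.9 kcal/mol, and the 4-bromophenyl member, -4.9 kcal/mol, about the same. The whole series spans a range of 2.3 kcal/mol between the lowest and the highest value of the barrier in electronic energy above the separated molecules at ωB97M-V/def2-TZVP//B3LYP-D3(BJ)/def2-SVP in the gas phase in the series. A second reckoning of these barriers spans a range of 3.3 kcal/mol between the lowest and the highest value of the barrier in electronic energy above the separated molecules at B3LYP-D3(BJ)/def2-SVP in the gas phase in the series.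

What else changes from member to member? I try the reaction energy. For the tert-butoxycarbonyl member the calculation has a reaction energy of -69.1 kcal/mol in electronic energy between the separate, relaxed molecules of the two sides at ωB97M-V/def2-TZVP//B3LYP-D3(BJ)/def2-SVP in the gas phase for the tert-butoxycarbonyl member. Next I take the 3-methoxyphenyl member, with a reaction energy of -70.7 kcal/mol in electronic energy between the separate, relaxed molecules of the two sides at ωB97M-V/def2-TZVP//B3LYP-D3(BJ)/def2-SVP in the gas phase for the 3-methoxyphenyl member. The 3-chlorophenyl member comes with a reaction energy of -70.2 kcal/mol in electronic energy between the separate, relaxed molecules of the two sides at ωB97M-V/def2-TZVP//B3LYP-D3(BJ)/def2-SVP in the gas phase for the 3-chlorophenyl member. The 4-bromophenyl member shows a reaction energy of -70.1 kcal/mol in electronic energy between the separate, relaxed molecules of the two sides at ωB97M-V/def2-TZVP//B3LYP-D3(BJ)/def2-SVP in the gas phase for the 4-bromophenyl member. For the 4-(methylthio)phenyl member I read a reaction energy of -70.0 kcal/mol in electronic energy between the separate, relaxed molecules of the two sides at ωB97M-V/def2-TZVP//B3LYP-D3(BJ)/def2-SVP in the gas phase for the 4-(methylthio)phenyl member.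

Now the saddle point itself. Charges are IAO charges and bond orders are Wiberg bond orders in the IAO basis, at B3LYP-D3(BJ)/def2-SVP. The transition state is early in all five members. How far have the two new bonds come? On average the two forming bonds stand at 16% of their change in bond order at the transition state of the tert-butoxycarbonyl member; on average the two forming bonds stand at 16% of their change in bond order at the transition state of the 3-methoxyphenyl member. On average the two forming bonds stand at 15% of their change in bond order at the transition state of the 3-chlorophenyl member; on average the two forming bonds stand at 15% of their change in bond order at the transition state of the 4-bromophenyl member. On average the two forming bonds stand at 14% of their change in bond order at the transition state of the 4-(methylthio)phenyl member.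

I stay at the saddle point and ask for one distance, the one to the substituted carbon. The optimised structures have O3-C4 measuring 2.41 Å at the transition state of the tert-butoxycarbonyl member and O3-C4 measuring 2.60 Å at the transition state of the 3-methoxyphenyl member. Next come O3-C4 measuring 2.57 Å at the transition state of the 3-chlorophenyl member and O3-C4 measuring 2.57 Å at the transition state of the 4-bromophenyl member. The remaining structure has O3-C4 measuring 2.63 Å at the transition state of the 4-(methylthio)phenyl member.

How evenly do the bonds change? That is one more quantity, and I go through it in the same sequence. Here I find a synchronicity of 0.85 at the transition state of the tert-butoxycarbonyl member and a synchronicity of 0.79 at the transition state of the 3-methoxyphenyl member. The two halogen members have a synchronicity of 0.80 at the transition state of the 3-chlorophenyl member and a synchronicity of 0.79 at the transition state of the 4-bromophenyl member. The sulfur member has a synchronicity of 0.76 at the transition state of the 4-(methylthio)phenyl member.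

Last, the charges on the two alkene carbons. In rising order of the charge on C8 at the transition state: the 3-chlorophenyl member, -0.31 e, and the 3-methoxyphenyl member, -0.31 e, and the 4-(methylthio)phenyl member, -0.31 e, and the 4-bromophenyl member, -0.31 e, about the same; the tert-butoxycarbonyl member, -0.28 e. In rising order of the charge on C4 at the transition state: the tert-butoxycarbonyl member, -0.12 e; the 3-chlorophenyl member, -0.08 e, and the 3-methoxyphenyl member, -0.08 e, and the 4-(methylthio)phenyl member, -0.08 e, and the 4-bromophenyl member, -0.08 e, about the same.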